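`FC(F)(F)[C:4](/[CH:9]=[CH:3]\[CH:7]=[CH2:2])=[CH2:8]>>FC(F)(F)[C:4]1=[CH:9][CH:3]=[CH:7][CH2:2][CH2:8]1`

`c1ccc([C:4](/[CH:9]=[CH:3]\[CH:7]=[CH2:2])=[CH2:8])cc1>>c1ccc([C:4]2=[CH:9][CH:3]=[CH:7][CH2:2][CH2:8]2)cc1`

One class holds both reactions shown: taken from left to right as drawn, either one is a 6 pi electrocyclic ring closure.

Common to the trifluoromethyl member and the phenyl member: the left-hand side is an open chain of six carbons, running C2, C7, C3, C9, C4, C8, with double bonds at C2-C7, C3-C9 and C4-C8. C2 and C8 are its two methylene ends, and the C3-C9 double bond is drawn cis. The right-hand side is a six-membered carbon ring. Bond changes, told once for both: the new bond is C2-C8, joining the two chain ends. No bond between two carbons is gone outright. C2-C7, C3-C9 and C4-C8 each drop to a single bond, and C7-C3 and C9-C4 each rise to a double bond. The one group that differs is the substituent on C4: trifluoromethyl in the trifluoromethyl member, phenyl in the phenyl member. On the left-hand side it sits on C4, an atom whose bonds change, and C4 there is double-bonded to the methylene end C8. On the right-hand side it sits on that same atom, now a ring carbon double-bonded to C9 and next to C8, one end of the new bond.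

The four reaction energies are electronic energies, computed for the gas phase; reaction energies are ranked with their signs, the more negative being the lower, and not ranked at 1.0 kcal/mol or less apart; the structures of reactants and products were optimised once, at B3LYP-D3(BJ)/def2-SVP, and both levels use them; both reaction energies are defined alike: the difference between the reactant and the product, each at its lowest located minimum, with the left-hand side subtracted.

At B3LYP/def2-SVP the trifluoromethyl member shows a reaction energy of -22.0 kcal/mol, the phenyl member one of -21.5 kcal/mol; with a difference of 0.5 kcal/mol no lower member is named.

For the reaction energy at B3LYP-D3(BJ)/def2-SVP the calculation returns -23.1 kcal/mol for the trifluoromethyl member and -21.5 kcal/mol for the phenyl member; the two differ by 1.6 kcal/mol, with the trifluoromethyl member the lower.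

The difference, the phenyl member's reaction energy less the trifluoromethyl member's, is what a formal exchange would cost or give: the phenyl member's reaction forwards together with the trifluoromethyl member's backwards.

The trifluoromethyl member's reaction energy shifts by -1.1 kcal/mol between B3LYP/def2-SVP and B3LYP-D3(BJ)/def2-SVP; the phenyl member's shifts by 0.0 kcal/mol; with its sign, the difference is +0.5 kcal/mol before and +1.6 kcal/mol after the change, 1.1 kcal/mol apart.

For 146 counted pairs from 97 reactions of the class, the median shift of a reaction energy is 0.8 kcal/mol in size, the median change of a difference 0.3 kcal/mol; eight in ten differences change by 1.0 kcal/mol or less; 98 pairs can be ranked at B3LYP/def2-SVP, and at B3LYP-D3(BJ)/def2-SVP the ranking is unchanged in 95, reversed in none and lost, as too close, in 3; this pair was itself counted for the class.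

For one more pair from the class, the difference at B3LYP-D3(BJ)/def2-SVP can be put equal to the one at B3LYP/def2-SVP, a rule that is off by 1.0 kcal/mol or less eight times out of ten; of the 98 ranked pairs the ranking survives in 95; a difference changes by 0.3 kcal/mol in the median, a reaction energy on its own shifts by 0.8 kcal/mol: at least twice as much; whether either level is right in itself, these counts do not say.

In this pair the difference changes by 1.1 kcal/mol, outside the rule's 1.0 kcal/mol; and a ranking is possible at B3LYP-D3(BJ)/def2-SVP (the trifluoromethyl member lower) but not at B3LYP/def2-SVP.

How often such an estimate holds was counted on some computed cases of the class; for further cases it may hold less often.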